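`C[CH:5]=[CH2:9].CC(C)(O)[CH2:2][NH2:4]`

Groups at the reacting atoms, for my own later use: C5 carries a methyl group and C9 is the bare methylene end of the alkene; in the other molecule C2 is a methylene carbon, with the amino nitrogen N4 on one side and on the other a carbon bearing two methyl groups and a hydroxyl group. The reaction as drawn: `C[CH:5]=[CH2:9].CC(C)(O)[CH2:2][NH2:4]>>C[CH2:5][CH3:9].[H]/[N:4]=[CH:2]/C(C)(C)O`. In this step, as in every member of its class, two carbon-hydrogen bonds form, a carbon-hydrogen bond breaks, a hydrogen-nitrogen bond breaks, a carbon-nitrogen single bond becomes a double bond and a carbon-carbon double bond becomes a single bond; the members are steps that start from two molecules, all from a public data set and recomputed here. In the steps of one class the same bonds change and the same ones share an atom; the members have at most 10 non-hydrogen atoms. The alkene `[CH2:9]=[CH:5]C` is propene. The other molecule, `CC(C)(O)[CH2:2][NH2:4]`, is a primary amine and a tertiary alcohol in one, and it gives up two hydrogens from neighbouring atoms: H2 from C2 and H4 from N4. Both go to the alkene, one to each end of its double bond. C2-H2 breaks and C5-H2 forms; N4-H4 breaks and C9-H4 forms. At the saddle point the reacting atoms form a ring of six atoms: C2, H2, C5, C9, H4 and N4. C5-C9 drops to a single bond, giving propane `C[CH2:5][CH3:9]`, where C5 now bears the former H2 and C9 bears the former H4. C2-N4 rises to a double bond, giving the imine `[H]/[N:4]=[CH:2]/C(C)(C)O`, with one hydrogen left on C2 and one on N4. Gas phase, electronic energies, barriers from the separated molecules; the geometries come from B3LYP-D3(BJ)/def2-SVP. Between B3LYP/def2-SVP and B3LYP-D3(BJ)/def2-SVP this step's barrier moves by -6.0 kcal/mol: from 41.7 kcal/mol to 35.7 kcal/mol. Its class, 62 steps computed alike, has a median of -5.6 kcal/mol for that change, with eight of ten from -6.9 kcal/mol to -4.6 kcal/mol: this step lies inside that span. For a next step of this class computed alike, add the class's median to its barrier at B3LYP/def2-SVP and allow 1.3 kcal/mol either way for the barrier at B3LYP-D3(BJ)/def2-SVP: it held in eight of ten or more of these steps. Taken as it is, this step's barrier at B3LYP/def2-SVP misses the one at B3LYP-D3(BJ)/def2-SVP by 6.0 kcal/mol; the sum with the median, 36.1 kcal/mol, is 0.4 kcal/mol off, within the allowance. The 62 steps counted include this step.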